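`C[c:3]1[n:6][n:4][cH:8][n:2][n:10]1.c1csc([C:7]#[CH:1])c1`

Let us start with what stands on each carbon. C3 carries a methyl group and sits in the six-membered ring between N6 and N10. C8, across that ring, carries a hydrogen and sits between N4 and N2. On the other molecule, C7 carries the thiophene ring, joined through the ring carbon next to sulfur, and C1 is the end of the alkyne, with its hydrogen.

Here is the step as drawn: `C[c:3]1[n:6][n:4][cH:8][n:2][n:10]1.c1csc([C:7]#[CH:1])c1>>C[C@:3]12[N:6]=[N:4][C@H:8]([N:2]=[N:10]1)[C:7](c1cccs1)=[CH:1]2`.

The step drawn here, read from left to right, is a Diels-Alder reaction of an azine with an alkyne.

Two bonds form, C3-C1 and C8-C7, and they tie the two ends of the alkyne to opposite corners of the ring. So the methyl group sits on one bridgehead of the product and the hydrogen on the other, with three bridges of two atoms each between them. C1-C7 is a triple bond on the left and is drawn double on the right, and N6-N4 and N10-N2 are drawn double in the product.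

We optimised the saddle point and the minima on both sides at B3LYP-D3(BJ)/def2-SVP, and every other level on our board is a single point on those geometries. How high is the barrier, and how far does that number differ from level to level? And what becomes of the reaction energy across these levels?

Here the level is B3LYP-D3(BJ)/def2-SVP in the gas phase, energies are told in electronic energy and a barrier is measured from the separated molecules, save where something else is named. The optimised saddle point gives the step a 14.0 kcal/mol barrier above the separated molecules, in electronic energy at B3LYP-D3(BJ)/def2-SVP in the gas phase. One single point on these structures comes out with a 21.2 kcal/mol barrier above the separated molecules, in electronic energy at B3LYP/6-31G(d)//B3LYP-D3(BJ)/def2-SVP in the gas phase. The remaining single point comes out with an 18.9 kcal/mol barrier above the separated molecules, in electronic energy at ωB97X-D/6-311+G(d,p)//B3LYP-D3(BJ)/def2-SVP in the gas phase.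

Now the two ends of the step. For the optimised minima we write down a reaction energy that comes to -40.4 kcal/mol between the separate, relaxed molecules of the two sides, in electronic energy at B3LYP-D3(BJ)/def2-SVP in the gas phase. Next on the board come a reaction energy that comes to -33.7 kcal/mol between the separate, relaxed molecules of the two sides, in electronic energy at B3LYP/6-31G(d)//B3LYP-D3(BJ)/def2-SVP in the gas phase, and then a reaction energy that comes to -40.1 kcal/mol between the separate, relaxed molecules of the two sides, in electronic energy at ωB97X-D/6-311+G(d,p)//B3LYP-D3(BJ)/def2-SVP in the gas phase.

Let us now set each single point against the level of the geometries, taking the barriers in the same order. From B3LYP-D3(BJ)/def2-SVP to B3LYP/6-31G(d)//B3LYP-D3(BJ)/def2-SVP the barrier, counted from the separated molecules, rises by 7.2 kcal/mol; both barriers are in electronic energy in the gas phase. For the remaining single point, from B3LYP-D3(BJ)/def2-SVP to ωB97X-D/6-311+G(d,p)//B3LYP-D3(BJ)/def2-SVP the barrier, counted from the separated molecules, rises by 4.9 kcal/mol; both barriers are in electronic energy in the gas phase.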